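`N#C[C@@H:6]([CH3:8])[CH2:4][CH2:5]O`

The ring in which the bonds of this step change consists, at the saddle point, of the six reacting atoms H8, C8, C6, C4, C5 and H5, and the reaction is drawn as `N#C[C@@H:6]([CH3:8])[CH2:4][CH2:5]O>>N#C[CH:6]=[CH2:8].O[CH:5]=[CH2:4].[H][H]`. In this step, as in every member of its class, a hydrogen-hydrogen bond forms, a carbon-carbon bond breaks, two carbon-hydrogen bonds break and two carbon-carbon single bonds become double bonds; the members are steps that start from one molecule, all from two public data sets and recomputed here. Membership goes by the changing bonds and by which of them share an atom, not by what else the molecule bears; the largest member has 8 non-hydrogen atoms. The reactant, `N#C[C@@H:6]([CH3:8])[CH2:4][CH2:5]O`, is an open chain with a cyano group at one end and a hydroxyl group at the other. C6 is its stereocentre: it bears the cyano group, one hydrogen, the methyl carbon C8 and the methylene carbon C4. C4 is joined to C5, which carries the hydroxyl group and two hydrogens, one of them H5. H8 is one of the three hydrogens on C8. The C6-C4 bond breaks, and the carbon skeleton separates into two parts. The C8-H8 and C5-H5 bonds break, and H8 and H5 form the new H8-H5 bond. Three molecules result. In `[CH2:8]=[CH:6]C#N`, C8-C6 rises to a double bond: C8 is a methylene end, and C6 bears the cyano group and one hydrogen, with its stereocentre gone. In the enol `[CH2:4]=[CH:5]O`, C4-C5 rises to a double bond: C4 is a methylene end, and C5 bears the hydroxyl group and one hydrogen. The third molecule is dihydrogen, `[H][H]`. Both barriers count from the minimum at the reactant end of the path, at B3LYP-D3(BJ)/def2-SVP, with geometries and harmonic frequencies of that level, as an ideal gas at 298.15 K and 1 atm; in this class one molecule passes through the saddle point. A Gibbs free energy of activation adds to the electronic barrier the changes in zero-point energy, thermal enthalpy and, times minus the temperature, entropy. This step's barrier: 87.3 kcal/mol in electronic energy, 79.2 kcal/mol in free energy; the correction is -8.1 kcal/mol. Taken alone the entropy term amounts to -0.6 kcal/mol; with one molecule, translation is kept and rotation nearly so, and what changes is vibration. 32 steps of the class are counted: their median correction is -7.0 kcal/mol, and four of five run from -8.3 kcal/mol to -5.2 kcal/mol; this step's correction lies inside that range. A margin of 1.8 kcal/mol around the electronic barrier less 7.0 kcal/mol took in at least four in five of these steps: keep it for a further step. Here: 80.3 kcal/mol with the median correction, 79.2 kcal/mol by the calculation: 1.1 kcal/mol apart, inside the margin. This step's electronic barrier is better taken from ωB97M-V/def2-TZVP, which on the same geometries gives 96.7 kcal/mol.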